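The question is which bonds this step forms, which it changes, and what sits at its reacting atoms, and the answer starts from the drawing: `COC(=O)[c:10]1[n:2][n:3][cH:6][n:4][n:11]1.c1cncc([C:7]#[CH:9])c1>>COC(=O)[C@@:10]12[N:2]=[N:3][C@@H:6]([N:4]=[N:11]1)[C:7](c1cccnc1)=[CH:9]2`. As drawn, from left to right, this step is a Diels-Alder reaction of an azine with an alkyne.

The left side holds two molecules. The first, `COC(=O)[c:10]1[n:2][n:3][cH:6][n:4][n:11]1`, is the methyl ester of a tetrazine, a six-membered ring of four nitrogen atoms and two carbon atoms. The ester group sits on C10 and a hydrogen on C6; these are the two ring carbons, with two nitrogen atoms between them on each side of the ring. The second, `[CH:9]#[C:7]c1cccnc1`, is a pyridine ring carrying an alkyne: C7 is the alkyne carbon bearing the pyridyl group, and C9 is the terminal alkyne carbon bearing a hydrogen.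

The right side holds one molecule, `COC(=O)[C@:10]12[CH:9]=[C:7](c3cccnc3)[C@H:6]([N:4]=[N:11]1)[N:3]=[N:2]2`, a bridged bicycle with C10 and C6 as its bridgeheads. Two new carbon-carbon bonds stand there: C10-C9 forms between the ester-bearing carbon and the hydrogen-bearing alkyne end, and C6-C7 forms between the ring's hydrogen-bearing carbon and the pyridyl-bearing alkyne end. No bond between labelled atoms is gone on the product side. C10-N2, C10-N11, N3-C6 and N4-C6 each drop to a single bond, while N2-N3 and N11-N4 each rise to a double bond. C9-C7, a triple bond on the left, stands as a double bond on the right. Three bridges of two atoms each link C10 and C6 in the product: one of carbon and two of nitrogen.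

Everything here is at B3LYP-D3(BJ)/def2-SVP in the gas phase, the geometries and harmonic frequencies too; the two reaction energies told here are taken between the separate, relaxed molecules of the two sides, as the product side's energy less the reactant side's; the class is one in which two molecules become one. This step's reaction energy is -44.1 kcal/mol in electronic energy and -41.0 kcal/mol with zero-point energy: a correction of +3.1 kcal/mol. Joining two molecules into one turns part of their free motion into vibrations; each vibration holds zero-point energy even at absolute zero, and the product side carries more of that energy: the surplus is the correction. Class aside, over 30,156 computed steps in which two molecules become one, none larger than 28 non-hydrogen atoms, the correction has a median of +4.5 kcal/mol, and four in five lie between +3.4 kcal/mol and +5.6 kcal/mol; a step of an unknown class can go by the rule by the count of molecules: add 4.5 kcal/mol to its electronic reaction energy, with a margin of 1.1 kcal/mol. That margin comes from the classes counted, most of them cycloadditions, and holds less often outside them. For the 182 steps counted in this class alone the correction has a median of +3.5 kcal/mol and spans +3.0 kcal/mol to +3.9 kcal/mol in four cases of five; this step's own correction lies inside that range. The class's own rule puts the reaction energy with zero-point energy of a further step of the class at its electronic reaction energy plus 3.5 kcal/mol, margin 0.5 kcal/mol, and at least four in five of the counted corrections lie that near the median; a margin here is on the correction alone, not on the reaction energy's own accuracy. For this step the estimate by the count of molecules is -39.6 kcal/mol, the computed value -41.0 kcal/mol: 1.4 kcal/mol away, outside the count's margin of 1.1 kcal/mol. The class's rule on this step: -44.1 kcal/mol plus 3.5 kcal/mol gives -40.6 kcal/mol, which lies 0.4 kcal/mol from the computed -41.0 kcal/mol, inside the class's margin of 0.5 kcal/mol; of the two the class's rule lands nearer.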